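Both reactants carry the same reacting skeleton. In the methyl member, `C[O:9][CH:6](C)[NH:7][CH3:4]`, carbon C6 is bonded to the nitrogen N7 and to the methoxy oxygen O9, and N7 bears the methyl carbon C4. The hydroxy member, `C[O:9][CH:6](O)[NH:7][CH3:4]`, has this skeleton as well. What varies is the remaining group on C6, a methyl group in one reactant and a hydroxy group in the other. The varied group therefore sits directly on a reacting atom: C6 is the carbon whose bond to O9 is given up. Set against the products, `C[O:9][CH:6](C)[NH:7][CH3:4]>>[H]/[N:7]=[CH:6]\C.C[O:9][CH3:4]` shows what has to change. C4-O9 forms, C4-N7 breaks, C6-O9 breaks, and C6-N7 rises to a double bond. The products are dimethyl ether and an imine that keeps the varied group on C6. At the transition state the reacting atoms C4, N7, C6 and O9 form a ring of four atoms.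

From the structures alone, the forecaster reasoned that C6 would take on positive character as its bond to O9 stretches. It reasoned that the growing double bond to N7 would relieve this only in part. A group on C6 able to feed electron density toward that carbon should then stabilise the transition state. The forecaster judged that the lone pair of a hydroxy oxygen would do this well, whereas a methyl group was thought to offer only weak help. The forecaster thought that three heteroatoms on one carbon would also stabilise the hydroxy reactant, but it reasoned that this effect would weigh too little to offset the other. Conjugation of the hydroxy oxygen with the new double bond of the product was expected to be felt in part at the transition state. The forecaster therefore expected the hydroxy member to have the lower barrier, by a moderate but clear margin.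

For all that follows, energies are given in electronic energy at B3LYP-D3/TZVP in the gas phase, unless something else is named, and a barrier is counted from the reactant as the data set optimised it on its own. The energies are the RGD1 data set's own, at B3LYP-D3/TZVP; the set assigned each saddle point to its reaction with a trained classifier and reports no path followed from any of them at a DFT level; bond orders and charges are ours, at B3LYP-D3(BJ)/def2-SVP on the data set's geometries. On the two barriers, the blind forecast that the hydroxy member would have the lower barrier does not hold: the barrier in electronic energy at B3LYP-D3/TZVP in the gas phase (above the reactant as the data set optimised it on its own) for the hydroxy member, 90.7 kcal/mol, is higher than that for the methyl member, 87.8 kcal/mol. Stated as one difference, the barrier in electronic energy at B3LYP-D3/TZVP in the gas phase (above the reactant as the data set optimised it on its own) of the hydroxy member lies 2.9 kcal/mol above that of the methyl member. The blind forecast of 3.0 kcal/mol for the gap by which the hydroxy member would lie below the other, both barriers taken in electronic energy at B3LYP-D3/TZVP in the gas phase (above the reactant as the data set optimised it on its own), came out 5.9 kcal/mol too large.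

The next question is what each saddle point looks like. For the shares of change named below, the bond orders are of Wiberg's kind, in the IAO basis, at B3LYP-D3(BJ)/def2-SVP on the data set's geometries. Across the three bonds that form or break, the two members are about the same in the C4-O9 distance, the C4-N7 distance, the C6-O9 distance, the share of its change in bond order that C4-O9 has made, the share of its change in bond order that C4-N7 has made and the share of its change in bond order that C6-O9 has made, all at the transition state. As to position, the transition state is central in both members. For the two product sides, the reaction energy in electronic energy at B3LYP-D3/TZVP in the gas phase (between the molecules of the two sides, each as the data set optimised it on its own) for the hydroxy member, 16.1 kcal/mol, is lower than that for the methyl member, 17.3 kcal/mol.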